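Start with what the forecaster had: the drawn structures, the list of bonds that change, the level, the medium and the question asked. What it lacked was any number of the calculation. You get the same view now. Here is the reaction as drawn: `[H]/[N:1]=[CH:7]/OC.C[CH:4](N)[NH2:8]>>[H]/[N:8]=[C:4](\C)N.CO[CH2:7][NH2:1]`. In this case partner A is `C[CH:4](N)[NH2:8]`, which bears C4, H4, H8 and N8, and partner B is `[H]/[N:1]=[CH:7]/OC`, which bears N1 and C7.

What can you read off the drawing? C4-H4 and N8-H8 break, while H4-C7 and H8-N1 form. C4-N8 rises to a double bond and C7-N1 drops to a single bond. H4 travels from C4 to C7 and H8 travels from N8 to N1. The atoms C4, H4, C7, N1, H8 and N8 therefore close a ring of six atoms at the transition state.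

How would someone reason from that alone? The forecaster reasoned that H4 should move as a hydride and H8 as a proton. It argued that the amino groups on C4 should push electron density into C4-H4. It thought the methoxy group on C7 would blunt the electrophilicity of C7. The forecaster reasoned that two strong bonds must loosen at once with little help from the medium. The forecaster judged that the hydridic donor should lower the barrier and that the deactivated acceptor should raise it. From these opposing effects the forecaster inferred a figure for the barrier. The forecaster pictured the hydride shift partway along, with a guessed length for H4-C7. It expected the proton transfer to be less advanced, with a guessed stretch of N8-H8. The forecaster concluded that both transfers being partway should give a central transition state.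

Now to the calculation. How high is the climb? Energies are given in electronic energy at ωB97M-V/def2-TZVP//B3LYP-D3(BJ)/def2-SVP in the gas phase, unless something else is named, and a barrier is counted from the separated molecules. The pair of molecules meets a 35.4 kcal/mol barrier in electronic energy above the separated molecules at B3LYP-D3(BJ)/def2-SVP in the gas phase. The figure to weigh is a 44.7 kcal/mol barrier in electronic energy above the separated molecules at ωB97M-V/def2-TZVP//B3LYP-D3(BJ)/def2-SVP in the gas phase. The blind forecast of 33.0 kcal/mol for the barrier in electronic energy above the separated molecules at ωB97M-V/def2-TZVP//B3LYP-D3(BJ)/def2-SVP in the gas phase came out 11.7 kcal/mol too low.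

Where do the two sides end up? The calculation has a reaction energy of -2.9 kcal/mol in electronic energy between the separate, relaxed molecules of the two sides at ωB97M-V/def2-TZVP//B3LYP-D3(BJ)/def2-SVP in the gas phase. What does the climb cost each molecule? The electronic distortion energy of partner A at B3LYP-D3(BJ)/def2-SVP in the gas phase, 47.6 kcal/mol, is larger than that of partner B, 22.7 kcal/mol. Against that cost stands an electronic interaction energy of -35.0 kcal/mol between the two distorted partners at the transition state at B3LYP-D3(BJ)/def2-SVP in the gas phase.

Now look at the saddle point itself. The optimised structure has a single imaginary frequency of 1358i cm-1. Follow H4 next. Its bond to C4 shows C4-H4 at 1.11 Å at the reactant end of the path and C4-H4 at 1.46 Å at the transition state. The carbon that receives it gives H4-C7 at 1.33 Å. The forecast of 1.40 Å for H4-C7 came out 0.07 Å too long, which counts as a hit.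

Now take H8. Its bond to N8 shows N8-H8 at 1.02 Å at the reactant end of the path and N8-H8 at 1.19 Å at the transition state. The forecast of 1.25 Å for N8-H8 came out 0.06 Å too long, which counts as a hit. At N1 you find H8-N1 at 1.42 Å and H8-N1 at 1.02 Å at the product end of the path.

You need one convention now: by bond order is meant the Wiberg bond order in the IAO basis, by charge the IAO charge, at B3LYP-D3(BJ)/def2-SVP. Which way does charge move between the molecules? Partner A has given up 0.23 e of charge at the transition state, and partner B has taken up 0.23 e of charge at the transition state. Which orbital pairing lies closer in energy? The gap from the HOMO of partner A to the LUMO of partner B at B3LYP-D3(BJ)/def2-SVP, 6.6 eV, is smaller than the gap from the HOMO of partner B to the LUMO of partner A at B3LYP-D3(BJ)/def2-SVP, 8.5 eV.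

And how far along are the bonds? Take H4: C4-H4 stands at 59% of its change in bond order at the transition state, and H4-C7 stands at 56% of its change in bond order. Take H8: N8-H8 stands at 37% of its change in bond order, and H8-N1 stands at 37% of its change in bond order. The carbon-nitrogen bonds of the ring carry C4-N8 with a bond order of 1.30 and C7-N1 with a bond order of 1.38. Across the ring, the four forming and breaking bonds have made 47% of their change in bond order on average. The blind forecast that the transition state would be central holds: the saddle point is central.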